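`CCC(=O)[N-:9][N+:2](C)=[CH2:1].OC[C:7]#[CH:3]`

Let us look at what sits on the reacting atoms. N9 carries a carbonyl group and a formal negative charge, and its neighbour N2 carries a methyl group and a formal positive charge. C1 is a methylene end, double-bonded to N2. On the other molecule, C3 is the terminal alkyne carbon with its one hydrogen, and C7 carries a hydroxymethyl group. We write the step on the board: `CCC(=O)[N-:9][N+:2](C)=[CH2:1].OC[C:7]#[CH:3]>>CCC(=O)[N:9]1[N:2](C)[CH2:1][CH:3]=[C:7]1CO`.

As drawn, from left to right, this step is a 1,3-dipolar cycloaddition of an azomethine imine to an alkyne.

Two bonds form, C1-C3 and N9-C7. C1-N2 drops to a single bond, and C3-C7 drops to a double bond. The product holds a five-membered ring.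

How high should the climb be? The forecaster reasoned that the carbonyl group on N9 would spread the negative charge of the dipole and push the barrier up. It judged that the hydroxymethyl group on C7 would perturb the alkyne only weakly and would leave the orbital match unremarkable. The forecaster expected a favourable reaction from turning pi bonds into new single bonds. It reasoned that the product would gain conjugation between the N9 lone pair and the new double bond and would shed the charge separation of the dipole.

For everything that comes next, unless the sentence names something else, read every energy as electronic energy at ωB97M-V/def2-TZVP on geometries from B3LYP-D3(BJ)/def2-SVP in the gas phase and every barrier as measured from the separated molecules. The calculation arrives at a barrier that comes to 9.1 kcal/mol in electronic energy above the separated molecules at ωB97M-V/def2-TZVP//B3LYP-D3(BJ)/def2-SVP in the gas phase. As for the height of the climb, the blind forecast of 16.5 kcal/mol for the barrier in electronic energy above the separated molecules at ωB97M-V/def2-TZVP//B3LYP-D3(BJ)/def2-SVP in the gas phase lies 7.4 kcal/mol over the calculated value.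

Now we walk through the kinds of energy for this same saddle point. One step along, the board carries a barrier that comes to 10.6 kcal/mol in electronic energy with zero-point energy above the separated molecules at ωB97M-V/def2-TZVP//B3LYP-D3(BJ)/def2-SVP in the gas phase. Then we write down a barrier that comes to 9.8 kcal/mol in enthalpy above the separated molecules at ωB97M-V/def2-TZVP//B3LYP-D3(BJ)/def2-SVP in the gas phase. Next comes a barrier that comes to 24.0 kcal/mol in free energy (harmonic, 1 atm) above the separated molecules at ωB97M-V/def2-TZVP//B3LYP-D3(BJ)/def2-SVP in the gas phase.

The treatment of low modes after Grimme gives each vibration an entropy between that of a harmonic oscillator and that of a free rotor, closer to the rotor the softer the vibration, while zero-point energy and enthalpy stay harmonic. Treating the vibrations that way, we reach a barrier that comes to 24.1 kcal/mol in free energy (low modes after Grimme, 1 atm) above the separated molecules at ωB97M-V/def2-TZVP//B3LYP-D3(BJ)/def2-SVP in the gas phase. Moving to the other standard state, we have a barrier that comes to 22.1 kcal/mol in free energy (harmonic, 1 M) above the separated molecules at ωB97M-V/def2-TZVP//B3LYP-D3(BJ)/def2-SVP in the gas phase. Both changes at once bring us to a barrier that comes to 22.2 kcal/mol in free energy (low modes after Grimme, 1 M) above the separated molecules at ωB97M-V/def2-TZVP//B3LYP-D3(BJ)/def2-SVP in the gas phase.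

Now we hold the geometries fixed and vary the level. The barrier in electronic energy above the separated molecules in the gas phase, always with the saddle point and the minima on both sides as optimised at B3LYP-D3(BJ)/def2-SVP, comes to 3.0 kcal/mol at B3LYP-D3(BJ)/def2-SVP, 9.1 kcal/mol at M06-2X/6-311+G(d,p), 2.7 kcal/mol at PBE0-D3(BJ)/def2-SVP, 6.3 kcal/mol at PBE0-D3(BJ)/def2-TZVP and 9.1 kcal/mol at ωB97M-V/def2-TZVP. We take the shifts in turn. Set against B3LYP-D3(BJ)/def2-SVP, PBE0-D3(BJ)/def2-SVP//B3LYP-D3(BJ)/def2-SVP moves the barrier, counted from the separated molecules, by 0.3 kcal/mol: the two values count as about the same; both barriers are in electronic energy in the gas phase. Next, set against B3LYP-D3(BJ)/def2-SVP, PBE0-D3(BJ)/def2-TZVP//B3LYP-D3(BJ)/def2-SVP raises the barrier, counted from the separated molecules, by 3.3 kcal/mol; both barriers are in electronic energy in the gas phase. Finally, set against B3LYP-D3(BJ)/def2-SVP, M06-2X/6-311+G(d,p)//B3LYP-D3(BJ)/def2-SVP raises the barrier, counted from the separated molecules, by 6.1 kcal/mol; both barriers are in electronic energy in the gas phase.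

Where does the step lead? The path ends with a reaction energy of -71.4 kcal/mol in electronic energy between the minima at the two ends of the path at ωB97M-V/def2-TZVP//B3LYP-D3(BJ)/def2-SVP in the gas phase. The step also shows a reaction energy of -70.1 kcal/mol in electronic energy between the minima at the two ends of the path at B3LYP-D3(BJ)/def2-SVP in the gas phase. The two sides show a reaction energy of -69.2 kcal/mol in electronic energy between the separate, relaxed molecules of the two sides at ωB97M-V/def2-TZVP//B3LYP-D3(BJ)/def2-SVP in the gas phase. The blind forecast of -50.0 kcal/mol for the reaction energy in electronic energy between the separate, relaxed molecules of the two sides at ωB97M-V/def2-TZVP//B3LYP-D3(BJ)/def2-SVP in the gas phase lies 19.2 kcal/mol over the calculated value.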